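Question: for the double hydrogen transfer that turns `[O:2]=[CH:7]CC[CH:3]1C[CH2:9]1` into `OCCCC1=CC1`, how much does the barrier move when the level of theory is changed while the geometries stay as they are?

Answer. Four bonds have to be made or broken. C3-H3 breaks and C9-H9 breaks, both on the three-membered carbon ring. C7-H3 forms at the aldehyde carbon and O2-H9 forms at the aldehyde oxygen. The drawn structures show two further changes. C3-C9, a single bond of the small ring in the reactant, rises to a double bond. O2-C7, the carbonyl double bond, drops to a single bond. With labels the step is `C(C[CH:3]1C[CH2:9]1)[CH:7]=[O:2]>>C(C[C:3]1=[CH:9]C1)[CH2:7][OH:2]`. The ring carbon C3 carries the chain of two methylene groups that ends in the aldehyde carbon C7, so the groups that give and take the hydrogens belong to one molecule. C3 and C9 are neighbours in the ring, and C7 and O2 are bonded to each other. At the saddle point the reacting atoms C3, H3, C7, O2, H9 and C9 form a ring of six atoms.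

The saddle point and the minima on both sides of it were optimised at B3LYP-D3(BJ)/def2-SVP in the gas phase. Every other level enters as a single point on those structures. Two things are open. Which way does each change of level move the barrier, and by how much? How high is the barrier at each level?

One convention has to stand before any energy: what follows is electronic energy at B3LYP-D3(BJ)/def2-SVP in the gas phase wherever nothing else is named, with each barrier counted from the minimum at the reactant end of the path.

The shifts come ahead of the barriers, and the levels are taken by their names, starting with the one that shares its basis set with the optimisation. For this level, set against B3LYP-D3(BJ)/def2-SVP, B3LYP/def2-SVP//B3LYP-D3(BJ)/def2-SVP raises the barrier, counted from the minimum at the reactant end of the path, by 1.2 kcal/mol, both in electronic energy in the gas phase. Next in line is a level with another functional and another basis set, and here, set against B3LYP-D3(BJ)/def2-SVP, M06-2X/def2-TZVP//B3LYP-D3(BJ)/def2-SVP raises the barrier, counted from the minimum at the reactant end of the path, by 4.0 kcal/mol, both in electronic energy in the gas phase. For the remaining level, set against B3LYP-D3(BJ)/def2-SVP, ωB97M-V/def2-TZVP//B3LYP-D3(BJ)/def2-SVP raises the barrier, counted from the minimum at the reactant end of the path, by 4.3 kcal/mol, both in electronic energy in the gas phase.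

Now the barriers themselves, in the same order of levels. At the level of the optimisation the calculation gives an 80.9 kcal/mol barrier in electronic energy above the minimum at the reactant end of the path at B3LYP-D3(BJ)/def2-SVP in the gas phase. The calculation then gives an 82.1 kcal/mol barrier in electronic energy above the minimum at the reactant end of the path at B3LYP/def2-SVP//B3LYP-D3(BJ)/def2-SVP in the gas phase. After that it gives an 84.9 kcal/mol barrier in electronic energy above the minimum at the reactant end of the path at M06-2X/def2-TZVP//B3LYP-D3(BJ)/def2-SVP in the gas phase. The series closes with an 85.2 kcal/mol barrier in electronic energy above the minimum at the reactant end of the path at ωB97M-V/def2-TZVP//B3LYP-D3(BJ)/def2-SVP in the gas phase.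

The reaction energies are a separate matter, taken in the same order. Between reactant and product the calculation gives a 35.5 kcal/mol reaction energy in electronic energy between the minima at the two ends of the path at B3LYP-D3(BJ)/def2-SVP in the gas phase. It gives a 35.8 kcal/mol reaction energy in electronic energy between the minima at the two ends of the path at B3LYP/def2-SVP//B3LYP-D3(BJ)/def2-SVP in the gas phase. Then comes a 33.0 kcal/mol reaction energy in electronic energy between the minima at the two ends of the path at M06-2X/def2-TZVP//B3LYP-D3(BJ)/def2-SVP in the gas phase. The final entry is a 35.6 kcal/mol reaction energy in electronic energy between the minima at the two ends of the path at ωB97M-V/def2-TZVP//B3LYP-D3(BJ)/def2-SVP in the gas phase.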